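`Cl[B:9](Cl)[CH2:3]/[CH:4]=[CH:5]/c1cccnc1`

I start with what is drawn. B9 carries two chlorines and sits on C3. C3 is a methylene end with two hydrogens. C4 is the middle carbon, with one hydrogen. C4 and C5 share a double bond. C5 bears the pyridyl ring and one hydrogen. Now the whole step: `Cl[B:9](Cl)[CH2:3]/[CH:4]=[CH:5]/c1cccnc1>>Cl[B:9](Cl)[C@H:5](c1cccnc1)[CH:4]=[CH2:3]`. I read the right side. B9 still has both chlorines. B9 now sits on C5. C5 holds four different groups: hydrogen, boron, the ring and C4. C3 is a bare terminal methylene. I commit to the bond changes. B9-C5 forms. B9-C3 breaks. C4-C5 drops to a single bond. C3-C4 rises to a double bond.

The step drawn here, read from left to right, is a 1,3-borotropic shift of an allylboron compound.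

What would the structures lead someone to expect? One would expect boron to bridge C3 and C5 through a single transition state. The forecaster reasoned that both bonds to boron would change together, with neither leading. The forecaster argued that moving boron onto C5 would cost the conjugation between the double bond and the ring. The product should then lie uphill, and that climb should push the transition state late. The forecaster expected the empty orbital on boron to keep the move smooth, and it guessed a figure for the barrier.

Time for the calculation. What follows is electronic energy at B3LYP-D3(BJ)/def2-SVP in the gas phase, with each barrier counted from the minimum at the reactant end of the path, wherever nothing else is named. By bond order is meant the Wiberg bond order in the IAO basis.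

I walk the path now, and I watch B9-C5 and B9-C3. At 3% of the stretch of the path in which the bonds change, the electronic energy at B3LYP-D3(BJ)/def2-SVP in the gas phase is 9.9 kcal/mol above the minimum at the reactant end of the path, with B9-C5 at 2.59 Å (bond order 0.10), B9-C3 at 1.58 Å (0.95). I stay with the same pair, B9-C5 and B9-C3. At 60% of that stretch the energy is 26.1 kcal/mol, with B9-C5 at 1.76 Å (bond order 0.63), B9-C3 at 1.89 Å (0.52). The path goes on beyond the point at 60% of that stretch: the energy there is still 19.5 kcal/mol above the minimum at the product end of the path. The calculation gives a 6.6 kcal/mol reaction energy in electronic energy between the minima at the two ends of the path at B3LYP-D3(BJ)/def2-SVP in the gas phase.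

Where does the transition state lie? The blind forecast that the transition state would be late does not hold: at the transition state the two forming and breaking bonds stand, on average, at 57% of their change in bond order; under 40% counts as early and over 60% as late, so it is central; the per cent of the stretch measures something else, the place on the way.

Do B9-C5 and B9-C3 change together or one after the other? The blind forecast that the two bonds would change together along the path has the numbers leaning against it: the bond orders put the forming B9-C5 ahead, though the lead is not wide enough on every measure for a firm call.

How many stages does the path have? The forecast that the path would run in one stage holds: along the path the bonds change in one stage.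

How high is the climb? I get a 22.6 kcal/mol barrier in electronic energy above the minimum at the reactant end of the path at ωB97M-V/def2-TZVP//B3LYP-D3(BJ)/def2-SVP in the gas phase. Beside it stands a 26.1 kcal/mol barrier in electronic energy above the minimum at the reactant end of the path at B3LYP-D3(BJ)/def2-SVP in the gas phase. The blind forecast of 22.0 kcal/mol for the barrier in electronic energy above the minimum at the reactant end of the path at B3LYP-D3(BJ)/def2-SVP in the gas phase lies 4.1 kcal/mol under the calculated value.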